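Read as drawn, `[cH:6]1[cH:11][n:4][n:3][cH:8][n:2]1.CC(=O)N[C:7](C)=[CH2:5]>>CC(=O)N[C@:7]1(C)[C@H:11]2[CH:6]=[N:2][C@H:8]([N:3]=[N:4]2)[CH2:5]1` places a methyl group and an acetamido nitrogen on C7 of the alkene, two hydrogens on its other end, C5, and one hydrogen each on C8 and C11 of the ring. The step drawn here, read from left to right, is a Diels-Alder reaction of an azine with an alkene.

The azine `[cH:6]1[cH:11][n:4][n:3][cH:8][n:2]1` is a six-membered ring of three carbons and three nitrogens, running C6, C11, N4, N3, C8, N2 and back to C6. N3 and N4 are neighbours, while N2 stands alone between C6 and C8. C8 is thus flanked by two nitrogens, N3 and N2, and C11 by the nitrogen N4 and the carbon C6. C8 and C11 lie opposite each other across the ring, and these two ring atoms take up the alkene. C6 carries a hydrogen and gains no new partner. The alkene `[CH2:5]=[C:7](C)NC(C)=O` is a secondary amide whose nitrogen bears an acetyl group and the substituted alkene carbon C7. C7-C5 is its double bond, and C5 is a terminal methylene.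

Two bonds form: C11-C7 and C8-C5. The substituted alkene carbon joins the ring carbon next to N4, and the methylene joins the ring carbon between the two nitrogens. C7-C5 drops to a single bond. In the ring, C11-N4, N3-C8, C6-C11 and C8-N2 each drop to a single bond, while N4-N3 and C6-N2 each rise to a double bond. The product `CC(=O)N[C@@:7]1(C)[CH2:5][C@@H:8]2[N:2]=[CH:6][C@H:11]1[N:4]=[N:3]2` is a bicycle with C8 and C11 as bridgeheads, each bearing one hydrogen, linked by three two-atom bridges: N3 and N4, N2 and C6, C5 and C7. C7 now bears the methyl group, the acetamido nitrogen, C5 and C11.

Counted from the separated molecules; in this class two molecules meet at the saddle point; all at B3LYP-D3(BJ)/def2-SVP in the gas phase, the geometries and harmonic frequencies too. Zero-point energy is what a molecule's vibrations keep at absolute zero; a barrier takes in its change from starting point to saddle point. This reaction's barrier: 14.0 kcal/mol in electronic energy, 15.7 kcal/mol with zero-point energy; the correction is +1.7 kcal/mol. Over 223 counted reactions of the class: a median of +1.8 kcal/mol, +1.5 kcal/mol to +2.1 kcal/mol for four in five. Among these reactions a correction of +1.8 kcal/mol brought the electronic barrier to the one with zero-point energy, within a margin of 0.3 kcal/mol, in at least four cases in five. Here: 15.8 kcal/mol by the sum, 15.7 kcal/mol by the calculation: 0.1 kcal/mol apart, inside the margin.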